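Here is the step, and we start with the groups that sit at its reacting atoms: `O=C[CH:1]=[CH2:5].C[C:3](=[O:8])[O:9][OH:6]>>O=C[C@@H:1]1[CH2:5][O:6]1.C[C:3]([OH:8])=[O:9]`. The step drawn here, read from left to right, is an epoxidation of an alkene by a peracid (the Prilezhaev reaction). What sits on C1? You find an aldehyde group and one hydrogen there, and C5 is the methylene end of the double bond C5-C1. Now turn to the other molecule, peracetic acid. O6 carries H6 and is bonded to O9, and O9 is bonded to C3, which also holds the carbonyl oxygen O8 and a methyl group. What do you have on the product side? One molecule is an epoxide: a three-membered ring of two carbons and one oxygen, with an aldehyde group on a ring carbon. The other is acetic acid. Which bonds are new? C5-O6, C1-O6 and H6-O8. Which are gone? O6-H6 and O6-O9. C5-C1 drops to a single bond, O9-C3 rises to a double bond, and C3-O8 drops to a single bond. Electronic energies in the gas phase are used throughout; reaction energies are differences between the separate, relaxed molecules of the two sides; the geometries come from B3LYP-D3(BJ)/def2-SVP and stay the same at both levels. This step's reaction energy is -43.8 kcal/mol at B3LYP-D3(BJ)/def2-SVP and -41.5 kcal/mol at B3LYP-D3(BJ)/def2-TZVP; the shift is +2.3 kcal/mol. For this class (503 counted steps), shifts run from +2.3 kcal/mol to +3.4 kcal/mol in eight cases of ten, with a median of +2.8 kcal/mol; this step, one of those counted, lies at the lower end of that span. Given a further step of the class, add 2.8 kcal/mol to its reaction energy at B3LYP-D3(BJ)/def2-SVP to estimate the one at B3LYP-D3(BJ)/def2-TZVP, give or take 0.6 kcal/mol (how far that span reaches from its median); that margin is on the change of level alone. On this step: -43.8 kcal/mol plus 2.8 kcal/mol gives -41.0 kcal/mol; the value computed at B3LYP-D3(BJ)/def2-TZVP is -41.5 kcal/mol, a gap of 0.5 kcal/mol, inside the margin.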